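Let me take this slowly. I begin with what the forecaster could see: the two drawn molecules, the list of bonds that change, the method and the medium. It could not see any energy, any length or any bond order. I hold myself to the same view for now.

The molecules are `C=N[NH:8][NH2:4]` and `[O:6]=[CH:2]O`. To fix names, partner A is `C=N[NH:8][NH2:4]`, which bears H8, N4, N8 and H4, and partner B is `[O:6]=[CH:2]O`, which bears C2 and O6. I read the changes off the drawing. C2-H8 forms. O6-H4 forms. H8-N8 breaks. H4-N4 breaks. The drawn single bond N8-N4 rises to a double bond, and C2-O6 drops to a single bond. I count the reacting atoms: H8, N8, N4, H4, O6, C2. That is a ring of six atoms. Two hydrogens cross from one molecule to the other.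

Now the forecaster's reasoning on the barrier. It reasoned that two nitrogen-hydrogen bonds would have to stretch at once, with only partial compensation from the forming bonds. It thought the hydroxyl group on C2 would feed electron density into the carbonyl group, so that C2 should be a poorer taker of a hydride-like hydrogen. It expected the methylidene group to conjugate with the new nitrogen-nitrogen double bond, which should help the hydrogen source somewhat. From these points the forecaster guessed its barrier.

Next the geometry. The forecaster pictured H8 moving as a hydride-like unit and H4 as a proton-like unit. It expected the two motions to be coupled, so that charge would never pile up on either molecule. It thought oxygen-hydrogen bonds should form readily, and it expected O6-H4 to be fairly short at the saddle point already. It expected H8-N8 to be clearly stretched there. The heavy-atom frame should look like neither end, so it guessed a central transition state.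

I turn to the calculation, geometry before energy. The saddle point has C2-H8 at 1.27 Å and O6-H4 at 1.22 Å and H8-N8 at 1.41 Å and H4-N4 at 1.24 Å at the transition state. For reference, the calculation gives H8-N8 measuring 1.02 Å at the reactant end of the path and H4-N4 measuring 1.02 Å. On the other side it gives C2-H8 measuring 1.11 Å at the product end of the path and O6-H4 measuring 0.97 Å. The mode that crosses the saddle comes with a single imaginary frequency of 1594i cm-1.

How far has each bond gone? A convention is needed here: charges are IAO charges and bond orders are Wiberg bond orders in the IAO basis, at B3LYP-D3(BJ)/def2-SVP. With that, C2-H8 has covered 58% of the way to its product bond order at the transition state, and H8-N8 has covered 59% of the way to its product bond order. For the other hydrogen, O6-H4 has covered 50% of the way to its product bond order, and H4-N4 has covered 51% of the way to its product bond order. As an overall figure, on average the four forming and breaking bonds stand at 54% of their change in bond order. The calculation also gives a synchronicity of 0.95 at the transition state. As for the course of the path, the path has a single stage.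

What about the hydride-like and proton-like pictures? The charges speak to that. The calculation puts 0.25 e on H8 at the reactant end of the path and 0.15 e on H8 at the transition state. For the other hydrogen it puts 0.25 e on H4 at the reactant end of the path and 0.28 e on H4 at the transition state.

Now the energy. I need the convention once: the level is ωB97M-V/def2-TZVP//B3LYP-D3(BJ)/def2-SVP in the gas phase and the energies are given in electronic energy, unless something else is named; a barrier is counted from the complex of the two partners. The calculation gives a barrier of 66.0 kcal/mol in electronic energy above the complex of the two partners at ωB97M-V/def2-TZVP//B3LYP-D3(BJ)/def2-SVP in the gas phase. Does the method matter? On this one geometry the barrier in electronic energy above the complex of the two partners in the gas phase comes to 57.3 kcal/mol at B3LYP-D3(BJ)/def2-SVP, 64.7 kcal/mol at M06-2X/def2-TZVP and 66.0 kcal/mol at ωB97M-V/def2-TZVP. Across the whole step the calculation gives a reaction energy of 20.0 kcal/mol in electronic energy between the minima at the two ends of the path at ωB97M-V/def2-TZVP//B3LYP-D3(BJ)/def2-SVP in the gas phase.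

I go through the guesses one at a time. On the look of the saddle point: the blind forecast that the transition state would be central holds: the transition state is central. On the forming bond to oxygen: the blind forecast of 1.25 Å for O6-H4 at the transition state came out 0.03 Å too long, which counts as a hit. On the breaking bond at N8: the forecast of 1.40 Å for H8-N8 came out 0.01 Å too short, which counts as a hit. On the height of the climb: the blind forecast of 33.0 kcal/mol for the barrier in electronic energy above the complex of the two partners at ωB97M-V/def2-TZVP//B3LYP-D3(BJ)/def2-SVP in the gas phase came out 33.0 kcal/mol too low.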